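`CC1(C)C[C@@H:8]2[CH:9]=[N:1][C@H:2]1[N:3]=[N:4]2>>CC1(C)C[CH:8]=[CH:9][N:1]=[CH:2]1.[N:4]#[N:3]`

`C[C@]1(S(C)(=O)=O)C[C@H:8]2[CH:9]=[N:1][C@@H:2]1[N:3]=[N:4]2>>C[C@]1(S(C)(=O)=O)C[CH:8]=[CH:9][N:1]=[CH:2]1.[N:4]#[N:3]`

As drawn, from left to right, either reaction is a retro-Diels-Alder loss of dinitrogen from the bridged adduct of an azine and an alkene or allene.

A single change separates the two structures: the unlabelled ring carbon that bears two methyl groups in the methyl member bears one methyl group and one methylsulfonyl group in the methylsulfonyl member. In both reactants, C8 and C2 are the bridgeheads of a bicycle, and three bridges of two atoms each join them. One bridge runs through C9 and N1, with C9 on C8 and N1 on C2. A second runs through N4 and N3, with N4 on C8 and N3 on C2. The third consists of an unlabelled methylene carbon, bonded to C8, and the substituted ring carbon, bonded to C2. The changed group therefore stands next to C2, with the methylene carbon between it and C8. In both reactions, C8-N4 breaks and N3-C2 breaks, and no bond forms. C8-C9 rises to a double bond, C2-N1 rises to a double bond, and N1-C9 drops to a single bond. N4-N3 is drawn as a double bond in the reactant and as a triple bond in the product. The products are dinitrogen and a six-membered ring holding one nitrogen atom, and the substituted carbon keeps both its groups.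

The zero of both barriers is the reactant at its lowest located minimum; both levels use one set of geometries, optimised at B3LYP-D3(BJ)/def2-SVP; every barrier below is an electronic energy in the gas phase; two barriers that lie 1.0 kcal/mol or less apart count as too close to call.

At B3LYP-D3(BJ)/def2-SVP the barrier is 7.5 kcal/mol for the methyl member and 6.9 kcal/mol for the methylsulfonyl member: the two lie 0.6 kcal/mol apart, too close to call.

The methyl member's barrier stands at 6.1 kcal/mol and the methylsulfonyl member's at 4.9 kcal/mol at B3LYP-D3(BJ)/def2-TZVP; the gap is 1.2 kcal/mol, and the lower barrier is the methylsulfonyl member's.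

The barriers move by -1.4 kcal/mol for the methyl member and by -2.0 kcal/mol for the methylsulfonyl member between B3LYP-D3(BJ)/def2-SVP and B3LYP-D3(BJ)/def2-TZVP; the gap, the methylsulfonyl member's barrier less the methyl member's, goes from -0.6 kcal/mol to -1.2 kcal/mol: a move of 0.6 kcal/mol.

Across 416 counted pairs of 385 reactions in this class, a gap moves by 0.1 kcal/mol in the median where a barrier moves by 1.3 kcal/mol (sizes alone), and by 0.3 kcal/mol or less in eight pairs of ten; of the 71 pairs with a called gap at B3LYP-D3(BJ)/def2-SVP the order is the same at B3LYP-D3(BJ)/def2-TZVP for 55, the other way round for none and too close to call for 16; the class's count takes in this pair too.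

For a further pair of this class, the gap at B3LYP-D3(BJ)/def2-TZVP is estimated as the gap at B3LYP-D3(BJ)/def2-SVP, plus or minus 0.3 kcal/mol in eight cases of ten; against a gap's 0.1 kcal/mol, a barrier's own median move is 1.3 kcal/mol: twice as much or more; how true either level is lies outside these numbers.

Here the gap moves by 0.6 kcal/mol, which is beyond the allowance of 0.3 kcal/mol; and an order that cannot be called at B3LYP-D3(BJ)/def2-SVP is called at B3LYP-D3(BJ)/def2-TZVP: the lower barrier is the methylsulfonyl member's.

How often such an estimate holds was counted on some computed cases of the class; for further cases it may hold less often.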